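Groups at the reacting atoms come first, straight off the drawing of the reaction: `Clc1ccc([C:4]#[N+:9][S-:8])cc1.C[C:7]#[C:1]C(F)F>>C[c:7]1[c:4](-c2ccc(Cl)cc2)[n:9][s:8][c:1]1C(F)F`. On the left stands `[S-:8][N+:9]#[C:4]c1ccc(Cl)cc1`, a chain of three reacting atoms, C4, N9 and S8. C4 carries a para-chlorophenyl group as its one substituent. N9 carries a formal plus charge and is bonded to C4 and S8 alone. S8 is the terminal atom, with a formal minus charge. The chlorine sits on the benzene ring, para to the ring carbon bonded to C4, so it is on none of the reacting atoms.

The partner is `C[C:7]#[C:1]C(F)F`, an alkyne whose two ends differ. C7 bears a methyl group. C1 bears a difluoromethyl group, so both fluorines and one hydrogen sit on the carbon next to C1. Neither alkyne carbon has a hydrogen of its own. The product is `Cc1c(-c2ccc(Cl)cc2)nsc1C(F)F`, a five-membered isothiazole ring.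

As drawn, from left to right, this step is a 1,3-dipolar cycloaddition of a nitrile sulfide to an alkyne.

Now the bonds, going round the drawing. Two bonds form, C4-C7 and S8-C1. C4-C7 joins the carbon with the para-chlorophenyl group to the alkyne carbon with the methyl group. S8-C1 joins the terminal sulfur to the alkyne carbon with the difluoromethyl group. The labels fix the orientation of the alkyne in the product. Going round the ring from C7, the atoms run C7, C4, N9, S8, C1, and back to C7. The methyl group on C7 therefore ends up beside the para-chlorophenyl group on C4, and the difluoromethyl group on C1 ends up beside S8.

Nothing on the list of changes breaks outright. C4-N9 and C7-C1 are each drawn as triple bonds on the left and stay on as ring bonds of the product, both going down in order. The formal charges on N9 and S8 are gone in the product as drawn. All three substituents, the para-chlorophenyl, methyl and difluoromethyl groups, stay on the atoms that carried them at the start.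

At B3LYP-D3(BJ)/def2-SVP in the gas phase: electronic energies, counted from the complex of the two partners; a bond's progress is the share made of its change in Wiberg bond order between the path's two ends. The step has a barrier of 18.5 kcal/mol and a reaction energy of -67.2 kcal/mol. At the saddle point C4-C7 measures 2.37 Å (bond order 0.21) and S8-C1 measures 2.63 Å (bond order 0.24). On the mean the two forming bonds have come 19% of their way at the saddle point; the 205 steps of its class computed alike show a median of 18%, eight of ten between 16% and 20%: this step lies at the upper edge of that span, within a point of its end. Cut in two at their median reaction energy, -75.4 kcal/mol, these steps part so: the more downhill half has its saddle points at a median of 17%, the other half at 19%: in this class the bonds have come less far at the saddle points of the more downhill steps; this step is of the less downhill half. Three classes, computed alike and ordered by their median reaction energies, each with that median and, behind it, the median of how far the bonds have come at its saddle points: this step's own class, 205 steps: -75.4 kcal/mol, 18%; 415 steps of the kind a 1,3-dipolar cycloaddition of a nitrone to an alkene: -20.9 kcal/mol, 39%; 210 steps of the kind an electrocyclic ring opening of a cyclobutene: -9.5 kcal/mol, 45%. On a next step of this step's class allow for 2 points to either side of the class's median: eight of ten or more of its steps lie within that; less far the more downhill that next step is. This step's reaction energy is better taken from ωB97M-V/def2-TZVP, which on the same geometries gives -77.3 kcal/mol. At ωB97M-V/def2-TZVP the median reaction energy for this step's class would be about -83 kcal/mol in place of -75.4 kcal/mol.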